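`C[C:5]1=[C:6](Br)[C@@:9]2(F)[C:1](=O)[O:3][C@@H:4]1[CH:8]=[CH:10]2>>O=[C:1]=[O:3].C[c:5]1[cH:4][cH:8][cH:10][c:9](F)[c:6]1Br`

`C[C:5]1=[C:6](c2ccccc2)[C@@:9]2(F)[C:1](=O)[O:3][C@@H:4]1[CH:8]=[CH:10]2>>O=[C:1]=[O:3].C[c:5]1[cH:4][cH:8][cH:10][c:9](F)[c:6]1-c1ccccc1`

The two reactions shown share their class: either one, taken from left to right as drawn, is a retro-Diels-Alder loss of carbon dioxide from the bicyclic adduct of a 2-pyrone and an alkyne.

What stays the same in both reactions is the core: a bicycle with C9 and C4 as bridgeheads, joined by three two-atom bridges. One bridge is the cyclic ester unit of C1 and O3, the other two are the alkene carbons C6 and C5 and the alkene carbons C10 and C8. C9 carries fluorine, C5 carries a methyl group, and C1 carries the carbonyl oxygen. That one molecule, with its group on C6, is the left-hand side of the bromo member and of the phenyl member. The right-hand side of each has two molecules: carbon dioxide, built from C1, O3 and the carbonyl oxygen, and a benzene ring made of C4, C5, C6, C9, C10 and C8.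

Two bonds break in both members, C9-C1 and C4-O3. No pair of atoms gets a bond it lacked on the left. O3-C1 rises to a double bond. C6-C5 and C10-C8, drawn double on the left, and C9-C6, C9-C10, C8-C4 and C4-C5, drawn single there, become bonds of the benzene ring.

One group is changed: bromine on C6 in the bromo member, a phenyl group on C6 in the phenyl member. On the left, C6 is an end of C6-C5 and C9-C6, stands next to C9, an end of the breaking bond C9-C1, and lies two bonds from C4. On the right, the group sits on C6, a ring carbon between C5 and C9.

The level B3LYP-D3(BJ)/def2-SVP and electronic energy are common to the four reaction energies; lower means more negative or less positive, and a lower member is named only where the two differ by more than 1.0 kcal/mol; the four numbers rest on the structures optimised in the gas phase; one definition serves both members: right-hand side less left-hand side, taken between the separate, relaxed molecules of the two sides.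

The bromo member has a reaction energy of -50.1 kcal/mol in the gas phase, the phenyl member one of -47.2 kcal/mol: a difference of 2.9 kcal/mol, and the bromo member lies lower.

In a conductor-like polarizable continuum model of toluene the bromo member shows a reaction energy of -48.2 kcal/mol, the phenyl member one of -45.5 kcal/mol; the difference comes to 2.7 kcal/mol, and the lower value belongs to the bromo member.

Run the phenyl member's reaction forwards and the bromo member's backwards, on paper: the energy of that exchange is the phenyl member's reaction energy less the bromo member's.

Putting the conductor-like model of toluene in place of the gas phase shifts the bromo member's reaction energy by +1.9 kcal/mol and the phenyl member's by +1.7 kcal/mol; with its sign, the difference is +2.9 kcal/mol before and +2.7 kcal/mol after the change, 0.2 kcal/mol apart.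

From 245 reactions of this class 326 pairs were formed and counted: the median sizes are 1.6 kcal/mol for the shift of a reaction energy and 0.1 kcal/mol for the change of a difference; in eight pairs out of ten the change stays at 0.3 kcal/mol or less; a lower member is named in the gas phase in 247 pairs; in the conductor-like model of toluene that member stays lower in 239, gives way in none, and the call is too close in 8; that count includes this pair.

Given a further pair from this class, the difference in the gas phase serves as the estimate in the conductor-like model of toluene, to within 0.3 kcal/mol eight times out of ten; the lower member stays the lower in 239 of 247 pairs that can be ranked; the 0.1 kcal/mol of a difference compares with 1.6 kcal/mol for a reaction energy on its own: at least double; the accuracy of the continuum model is not what these counts test.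

The rule, applied to this pair, misses by 0.2 kcal/mol, within the 0.3 kcal/mol allowed; the bromo member stays the lower member, in the gas phase and in the conductor-like model of toluene.

How often such an estimate holds was counted on some computed cases of the class; for further cases it may hold less often.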